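`CO[C@H:5]1[C:7](=O)[CH:8]=[C:1]1c1cccc(F)c1`

Four bonds are in play, C7-C5, C7-C8, C1-C5 and C8-C1, in this reaction: `CO[C@H:5]1[C:7](=O)[CH:8]=[C:1]1c1cccc(F)c1>>CO/[CH:5]=[C:1](\c1cccc(F)c1)[CH:8]=[C:7]=O`. The step drawn here, read from left to right, is an electrocyclic ring opening of a cyclobutenone to a vinylketene.

The starting molecule has a four-membered carbon ring made up of C5, C7, C8 and C1. C7 is the ring carbonyl carbon, with its oxygen double-bonded and C5 and C8 as its two ring neighbours. C8 carries one hydrogen and is double-bonded to C1. C1 carries the aryl group, a phenyl ring with a fluorine meta to the point of attachment, and is joined to C5 by a single bond. C5 is the one tetrahedral ring carbon: it bears a hydrogen and a methoxy group, and it is a stereocentre as drawn. All four ring bonds are among the four that change, while the methoxy group, the aryl group and the carbonyl oxygen stay on the atoms that carry them.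

The ring opens at C7-C5, which breaks. No new bond joins atoms that were apart in the starting molecule, and the other three bonds change order. C7-C8 rises to a double bond, C1-C5 rises to a double bond, and C8-C1 drops to a single bond. The product is an isomer of the starting molecule, an open chain of the same four carbons with C5 and C7 at its two ends. C7 now bears its oxygen and a double bond to C8, the cumulated unit of the ketene. C5 is now an alkene carbon holding its hydrogen and methoxy group, and it is no longer a stereocentre. As drawn, the methoxy group on C5 and the aryl group on C1 stand cis across the new double bond.

In this class one molecule passes through the saddle point; level, geometries and harmonic frequencies: B3LYP-D3(BJ)/def2-SVP; an ideal gas, 298.15 K, 1 atm; barriers count from the reactant at its lowest located minimum. The Gibbs free energy of activation is the electronic barrier plus the changes in zero-point energy and thermal enthalpy, plus the entropy term, which is minus the temperature times the change in entropy. This reaction's barrier: 21.8 kcal/mol in electronic energy, 19.8 kcal/mol in free energy; the correction is -2.0 kcal/mol. One molecule keeps its translation and nearly all its rotation: the entropy term alone comes to -0.4 kcal/mol. Over 606 counted reactions of the class: a median of -1.8 kcal/mol, -2.4 kcal/mol to -1.3 kcal/mol for four in five; here it lies inside that range. A margin of 0.6 kcal/mol around the electronic barrier less 1.8 kcal/mol took in at least four in five of these reactions: keep it for a further reaction. What the median correction gives here, 20.0 kcal/mol, misses the computed 19.8 kcal/mol by 0.2 kcal/mol: inside the margin.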